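Start with what the drawing shows and nothing beyond it. In `C=C[N:6]=[N+:5]=[N-:3]` the vinyl group sits on N6, N5 stands in the middle of the three nitrogens, and N3 is the terminal nitrogen, which carries no substituent. In `C[C:4](C)=[CH2:7]` both methyl groups sit on C4, while C7 is a methylene end bearing hydrogens alone. So each molecule brings one substituted reacting atom and one unsubstituted one.

Two nitrogens have to meet two carbons, and that can happen in two ways. On the substituted carbon at substituted nitrogen path, N6-C4 is a new bond and N3-C7 is a new bond: `C=C[N:6]=[N+:5]=[N-:3].C[C:4](C)=[CH2:7]>>C=C[N:6]1[N:5]=[N:3][CH2:7][C:4]1(C)C`. On the substituted carbon at terminal nitrogen path the pairing is crossed, with N6-C7 and N3-C4 as the new bonds: `C=C[N:6]=[N+:5]=[N-:3].C[C:4](C)=[CH2:7]>>C=C[N:6]1[N:5]=[N:3][C:4](C)(C)[CH2:7]1`. The products, `C=C[N:6]1[N:5]=[N:3][CH2:7][C:4]1(C)C` and `C=C[N:6]1[CH2:7][C:4](C)(C)[N:3]=[N:5]1`, each hold a ring of five atoms. They differ in where the two methyl groups end up: next to N6 in the one, next to N3 in the other. In both, C4-C7 drops to a single bond and N6-N5 drops to a single bond.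

What has to be known before either path can be judged? How close do the reacting atoms stand at each transition state, how high is each barrier, and does anything in the charges separate the two saddle points? None of that can be read from the drawing.

A word on terms comes in here, for the charges and for any talk of progress: by bond order is meant the Wiberg bond order in the IAO basis, by charge the IAO charge, at B3LYP-D3(BJ)/def2-SVP.

Take the substituted carbon at substituted nitrogen path. Are its two new bonds equally long at the saddle point? N3-C7 at the transition state of the substituted carbon at substituted nitrogen path, 2.10 Å, is shorter than N6-C4, 2.23 Å. The crossed pairing has to answer the same question. N6-C7 at the transition state of the substituted carbon at terminal nitrogen path, 2.17 Å, and N3-C4, 2.15 Å, are about the same. How much of the journey lies behind each saddle point? The transition state is early in both paths.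

Height comes next, and the convention has to stand first: barriers are counted from the separated molecules; unless something else is named they are given in electronic energy, in the gas phase, at ωB97M-V/def2-TZVP//B3LYP-D3(BJ)/def2-SVP. Both paths start from the same two molecules. How high, then, does each saddle point stand, and what separates them? In the calculation, from the substituted carbon at terminal nitrogen path to the substituted carbon at substituted nitrogen path the barrier in electronic energy above the separated molecules at ωB97M-V/def2-TZVP//B3LYP-D3(BJ)/def2-SVP in the gas phase goes down by 1.2 kcal/mol, from 22.1 kcal/mol to 20.9 kcal/mol. The substituted carbon at substituted nitrogen path is favoured over the substituted carbon at terminal nitrogen path, of the paths computed.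

What of the two rings once they are formed? For the two products, the reaction energy in electronic energy between the separate, relaxed molecules of the two sides at ωB97M-V/def2-TZVP//B3LYP-D3(BJ)/def2-SVP in the gas phase on the substituted carbon at substituted nitrogen path, -31.2 kcal/mol, is higher than that on the substituted carbon at terminal nitrogen path, -34.1 kcal/mol.

What sets the two saddle points apart in their charges? Begin with N6, the nitrogen bearing the vinyl group: the charge on N6 at the transition state of the substituted carbon at terminal nitrogen path, -0.17 e, is more positive than that at the transition state of the substituted carbon at substituted nitrogen path, -0.20 e. Then N3, the terminal nitrogen: the charge on N3 at the transition state of the substituted carbon at terminal nitrogen path, -0.16 e, and that at the transition state of the substituted carbon at substituted nitrogen path, -0.15 e, are about the same. The carbons remain to be checked. The calculation places 0.09 e on C4 at the transition state of the substituted carbon at substituted nitrogen path and -0.30 e on C7. Its rival has 0.04 e on C4 at the transition state of the substituted carbon at terminal nitrogen path and -0.25 e on C7.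

What does the gap look like with the method behind the optimised geometries? The barrier in electronic energy above the separated molecules at B3LYP-D3(BJ)/def2-SVP in the gas phase on the substituted carbon at substituted nitrogen path, 13.8 kcal/mol, is lower than that on the substituted carbon at terminal nitrogen path, 15.3 kcal/mol.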